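Notes to self on the four-centre swap `C=[C:3](C)[O:9]O.C[C:2](=O)[NH2:8]>>C[C:2](=O)[O:9]O.C=[C:3](C)[NH2:8]`.

Start from the drawings. In `C=[C:3](C)[O:9]O`, C3 is an alkene carbon: it carries a methyl group, a double bond to a terminal methylene, and the peroxy oxygen O9, which in turn bears a hydroxyl group. In `C[C:2](=O)[NH2:8]`, C2 is the carbonyl carbon, with a methyl group, the carbonyl oxygen and the amino nitrogen N8. The products `C[C:2](=O)[O:9]O` and `C=[C:3](C)[NH2:8]` show the two heteroatom groups exchanged. N8-C3 forms and C2-O9 forms. C3-O9 breaks and C2-N8 breaks. The reacting atoms C2, N8, C3 and O9 make a ring of four atoms at the transition state.

What would one expect from the structures alone? The forecaster reasoned that an exchange of single bonds to heteroatoms through such a small ring should be costly. It reasoned that the amide would have to give up its stabilisation as N8 departs, and that no proton relay would be there to help. At C2, the forecaster argued that the lone pairs of O9 should add to the carbonyl carbon before N8 is expelled, so C2-O9 was expected to change before C2-N8. The forecaster pictured the new bonds developing while the old ones stretch, with the ruptures expected afterwards, and it concluded that the path would run in two stages. The forecaster judged the products to be about as stable as the reactants, and it expected a central transition state.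

Now the calculation, walking from the reactant end. Two conventions to fix for later reading: unless something else is named, an energy here is an electronic energy at B3LYP-D3(BJ)/def2-SVP in the gas phase, and a barrier is counted from the complex of the two partners. Also, charges are IAO charges and bond orders are Wiberg bond orders in the IAO basis.

Where is the top of the climb? In the computed path, the transition state lies at 35% of the stretch of the path in which the bonds change. The saddle point stands for a barrier of 73.0 kcal/mol in electronic energy above the complex of the two partners at B3LYP-D3(BJ)/def2-SVP in the gas phase. A single-point check on the same geometry returns a barrier of 74.7 kcal/mol in electronic energy above the complex of the two partners at ωB97M-V/def2-TZVP//B3LYP-D3(BJ)/def2-SVP in the gas phase. On the height, the blind forecast of 48.0 kcal/mol for the barrier in electronic energy above the complex of the two partners at B3LYP-D3(BJ)/def2-SVP in the gas phase came out 25.0 kcal/mol too low. The blind forecast that the transition state would be central holds: judged by how far the bond changes have come, the transition state is central.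

Next, look at all four ring bonds just past the saddle, and compare the pair at C3 with the pair at C2: at 49% of the stretch of the path in which the bonds change the electronic energy at B3LYP-D3(BJ)/def2-SVP in the gas phase is 62.5 kcal/mol above the complex of the two partners, with N8-C3 at 1.58 Å (bond order 0.85), C2-O9 at 1.80 Å (0.50), C3-O9 at 1.99 Å (0.21), C2-N8 at 1.57 Å (0.76).

Which pair moves when? For the bonds at C3, along the path C3-O9 and N8-C3 change together. Between the two forming bonds, along the path N8-C3 changes before C2-O9. For the two breaking bonds, along the path C3-O9 changes before C2-N8. Concerning the sequence at C2 itself, the blind forecast that C2-O9 would change before C2-N8 along the path has the numbers leaning in its favour: they put C2-O9 ahead, though not by enough on every measure for a firm call. As to the profile of the path, the forecast that the path would run in two stages does not hold: the path has a single stage.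

Last thing to check is the product end, where the question is what remains of the old contacts of N8 and O9: at 99% of the stretch of the path in which the bonds change the electronic energy at B3LYP-D3(BJ)/def2-SVP in the gas phase is 18.6 kcal/mol above the complex of the two partners, with N8-C3 at 1.41 Å (bond order 1.09), C2-O9 at 1.37 Å (1.02), C3-O9 at 2.67 Å (0.00), C2-N8 at 2.20 Å (0.15).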